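Look at the labels and tell me which bonds have to be made and broken in `COCC[CH2:1][c:6]1[n:7][o:2][c:8](=O)[o:4]1>>COCC[CH2:1][N:7]=[C:6]=[O:4].O=[C:8]=[O:2]`. The step drawn here, read from left to right, is a loss of carbon dioxide from a dioxazolone to an isocyanate (the Lossen type). What do you have on the left? One molecule, a five-membered ring running C6, N7, O2, C8, O4 and back to C6. C8 carries a carbonyl oxygen outside the ring, and C6 carries C1, the methylene end of a three-carbon chain with a methoxy group at its other end. What do you have on the right? Two molecules. One is the isocyanate, the chain now ending in the row N7, C6, O4; the other is carbon dioxide, with C8 between O2 and the carbonyl oxygen. Which bond is new? One: C1-N7 forms, and C1 has N7 as its partner where the left side shows C6. Which bonds are gone? Three: C1-C6 breaks, N7-O2 breaks and C8-O4 breaks. Two of those three, N7-O2 and C8-O4, lie in the ring, and cutting both leaves it in two parts. What becomes of O4 and O2, each with one partner gone? C6-O4 rises to a double bond, and O2-C8 rises to a double bond. Energies, geometries and harmonic frequencies alike come from B3LYP-D3(BJ)/def2-SVP, gas phase; both reaction energies are differences between the separate, relaxed molecules of the two sides, product side less reactant side; throughout this class one molecule becomes two. This step's reaction energy is -39.1 kcal/mol in electronic energy and -41.6 kcal/mol with zero-point energy: a correction of -2.5 kcal/mol. The correction is a change in zero-point energy, the energy that every vibration keeps even at absolute zero: one molecule ends as two, so some vibrations have turned into free motion, and the product side holds less zero-point energy. Taking every class together, over 8,144 computed steps in which one molecule becomes two, none larger than 24 non-hydrogen atoms, the corrections have their median at -3.8 kcal/mol; -5.0 kcal/mol to -2.4 kcal/mol holds four in five; for any such step of a class not counted here: take 3.8 kcal/mol off its electronic reaction energy; margin 1.4 kcal/mol. Within the class, over 256 counted steps, the correction has its median at -2.6 kcal/mol; -2.8 kcal/mol to -2.5 kcal/mol holds four of five; this step's own correction lies at the upper end of that range. Knowing the class sharpens the estimate: take 2.6 kcal/mol off the electronic reaction energy of a further step to reach the one with zero-point energy, margin 0.2 kcal/mol (how far that range reaches from its median); what the margin covers is the correction's spread, not the error of a reaction energy. For this step the coarser estimate is -42.9 kcal/mol, the computed value -41.6 kcal/mol: 1.3 kcal/mol away, inside the coarser rule's margin of 1.4 kcal/mol. Worked with the class's median, -39.1 kcal/mol less 2.6 kcal/mol comes to -41.7 kcal/mol, 0.1 kcal/mol from the computed -41.6 kcal/mol, inside the class's margin of 0.2 kcal/mol; the nearer estimate is the class's.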